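A: This molecule joins an imidazole ring to a benzene ring by a single bond; a phenoxy group sits on the benzene ring, and a propyl chain and a methoxybenzyl group sit on the imidazole. Here it is:

`c1ccccc1[O:3][c:6]1[c:8](-[c:7]2[c:5](n(c[n:9]2)Cc2c(OC)cccc2)[CH2:2]CC)[cH:4]ccc1`

B: The bond that moves is C7-C8. The step is a rotation about the bond between two aromatic rings, by way of the flat form.

A: Where do the figures come from?

B: The source of structures and energies is a neural network potential, OrbMol v2.

A: What sits around the moving bond?

B: Next to the axis, C5 bears a methylene carbon, N9 is bare, C6 bears an ether oxygen and C4 bears a hydrogen. In the flat form C5 lines up with C4, and N9 with C6. A second flat form, C5 beside C6, was left out.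

A: The forecaster saw only the drawing and the motion, and judged that electron sharing across C7-C8 favoured flatness only slightly, leaving crowding on both sides to set the twist. On the C5 side, the forecaster pictured the alkyl chain pointing at C4 and H4, a contact like that of a singly ortho-substituted biaryl, softened by the outward splay of the imidazole substituents and by the chain turning to straddle H4. On the other side, the forecaster placed the lone pair of N9 against O3 and judged the contact repulsive but not severe, with N9 carrying no hydrogen, the phenoxy ring free to turn away and the angles at the bond able to open. The benzyl group seemed remote to the forecaster, only a slight buttress pushing the chain toward the bond. The forecaster took this passage as the easier one, sparing the chain any meeting with the phenoxy group. Still, a steric contact joined to a lone-pair repulsion, only partly offset by the lost conjugation, led the forecaster to a low barrier and a clearly twisted minimum.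

B: Now the calculation. The potential was fitted to ωB97M-V with def2-TZVPD.

A: What does the path give?

B: Barriers count from the first minimum, in gas-phase electronic energy, save where noted. The path crosses with a barrier of 7.7 kcal/mol in electronic energy and a barrier of 7.7 kcal/mol in free energy at 298 K, low modes treated after Grimme. The path started from a single initial conformer.

A: How did the forecast barrier fare?

B: For the barrier in electronic energy the guess was 3.5 kcal/mol, 4.2 kcal/mol too low.

A: And its twist?

B: The twist of one ring against the other moves from about 65° through 9° at the saddle to about 60°. For the twist at the start the guess stood at 47°, about 18° too narrow.

A: Which contacts matter at the top?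

B: At the transition state, where C5 meets C4, H2···H4 is down to 1.81 Å. At the saddle point, where N9 meets C6, N9···O3 is down to 2.69 Å.

A: And the bond itself?

B: At the transition state C7-C8 is 1.48 Å; it is 1.48 Å in the first minimum and 1.47 Å in the second minimum. At the saddle point the torsion angle C5-C7-C8-C6 comes to 172°. The angle N9-C7-C8 runs from 123° through 120° at the saddle point to 122°.

A: How do the ends compare?

B: The second minimum sits 2.4 kcal/mol above the first in electronic energy. In free energy at 298 K, end minus start is 1.0 kcal/mol. A return barrier of 5.3 kcal/mol in electronic energy completes the profile.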